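Three groups stand around the reacting atoms of the reactant, `CCC[C:4](=[O:9])[CH2:1][Si:8](C)(C)C`: a straight propyl chain on the carbonyl carbon C4, the oxygen O9 doubly bonded to that same carbon, and a trimethylsilyl group on the methylene carbon C1, with its silicon labelled Si8. The step as drawn is `CCC[C:4](=[O:9])[CH2:1][Si:8](C)(C)C>>CCC[C:4]([O:9][Si:8](C)(C)C)=[CH2:1]`. The step drawn here, read from left to right, is a 1,3-shift of a silyl group from carbon to oxygen.

The reactant is a ketone. C4 has three neighbours: the propyl chain, O9 and C1. C1 bears two hydrogens and is bonded to C4 and Si8. Si8 bears three methyl groups, and these remain on it on both sides of the drawing. O9 has no bond other than its double bond to C4. The reacting atoms therefore form an open chain as drawn, running O9, C4, C1, Si8, with oxygen at one end and silicon at the other. Neither side of the reaction holds a ring, and neither bears a formal charge. The two structures are isomers: one molecule enters and one molecule leaves. The propyl chain is attached to C4 in the same way on both sides.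

Of the four bonds that change, one breaks, one forms and two change order. Si8-C1 breaks. Si8-O9 forms. C4-O9 drops to a single bond. C1-C4 rises to a double bond. What is new in the product, `CCC[C:4]([O:9][Si:8](C)(C)C)=[CH2:1]`, is the link between oxygen and silicon and the carbon-carbon double bond: O9 bears the trimethylsilyl group, and C1 is a terminal methylene.

Counted from the reactant at its lowest located minimum: electronic energies, gas phase, geometries from B3LYP-D3(BJ)/def2-SVP throughout. Between B3LYP-D3(BJ)/def2-SVP and ωB97M-V/def2-TZVP this step's barrier moves by -3.9 kcal/mol: from 35.6 kcal/mol to 31.7 kcal/mol. Among the 118 steps of its class computed alike the median move is -3.5 kcal/mol; between -4.1 kcal/mol and -2.7 kcal/mol lie eight of ten: this step lies inside that span. A next step of this class computed alike: its barrier at B3LYP-D3(BJ)/def2-SVP plus the class's median, give or take 0.8 kcal/mol, is what to expect at ωB97M-V/def2-TZVP: it held in eight of ten or more of these steps. This step's own sum, 32.1 kcal/mol, misses its barrier at ωB97M-V/def2-TZVP by 0.4 kcal/mol: within the allowance; taken as it is, the barrier at B3LYP-D3(BJ)/def2-SVP misses that at ωB97M-V/def2-TZVP by 3.9 kcal/mol; this step is one of the 118 steps counted.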